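Read directly off the drawing of `C[CH:9](N)[C:7](=O)/[N:1]=[C:3](\N)O>>C[CH:9](N)[C:3](N)(O)[N:1]=[C:7]=O`, a methyl group, an amino group and one hydrogen sit on C9, a carbonyl oxygen sits on C7, and an amino group and a hydroxyl group sit on C3. In this step a carbon-carbon bond forms, a carbon-carbon bond breaks, a carbon-nitrogen single bond becomes a double bond and a carbon-nitrogen double bond becomes a single bond; the steps of its class, steps that start from one molecule, taken from two public data sets and computed anew, all share this pattern of bonds between the same elements. The sorting looks at the changing bonds and at which of them share an atom, at nothing beyond in the molecule; the members hold up to 10 non-hydrogen atoms. The reactant is an open chain in which C9 is joined to the carbonyl carbon C7, C7 is joined to N1 by a single bond, and N1 is joined to C3 by a double bond. C9 is the atom that exchanges one carbon neighbour for another: C9-C3 forms and C9-C7 breaks. In the same step, C7-N1 rises to a double bond and C3-N1 drops to a single bond. At the saddle point, C9, C7, N1 and C3 form a ring of four atoms. The product is an open-chain isocyanate. Its new isocyanate carbon, C7, bears its oxygen and N1, each by a double bond, and has no bond to C9. C3 now bears four single bonds, to C9, N1, the amino group and the hydroxyl group. B3LYP-D3(BJ)/def2-SVP, gas phase, for energies, geometries and harmonic frequencies alike; in this class one molecule passes through the saddle point, and both barriers count from the minimum at the reactant end of the path. Zero-point energy is what a molecule's vibrations keep at absolute zero; a barrier takes in its change from starting point to saddle point. -2.4 kcal/mol: that is the correction of this step, whose barrier is 70.6 kcal/mol in electronic energy and 68.2 kcal/mol with zero-point energy. Over 139 counted steps of the class: a median correction of -2.6 kcal/mol, -3.7 kcal/mol to -1.7 kcal/mol for four in five; this step's correction lies inside that range. A margin of 1.1 kcal/mol around the electronic barrier less 2.6 kcal/mol took in at least four in five of these steps: keep it for a further step. On this step the rule predicts 68.0 kcal/mol, the calculation finds 68.2 kcal/mol, 0.2 kcal/mol away, inside the margin.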